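`OC[c:9]1nc[cH:1][n:5][n:6]1.Fc1ccc(C[C:4]#[CH:3])cc1`

Bonds to make: C9-C4 and C1-C3; bonds to break: C9-N6 and N5-C1, all in `OC[c:9]1nc[cH:1][n:5][n:6]1.Fc1ccc(C[C:4]#[CH:3])cc1>>OC[c:9]1nc[cH:1][cH:3][c:4]1Cc1ccc(F)cc1.[N:5]#[N:6]`. The step drawn here, read from left to right, is a Diels-Alder reaction of a triazine or pyridazine with an alkyne in which dinitrogen leaves in the same kinetic step. From the saddle point the path followed at this level leads down to the aromatic ring and dinitrogen; at the bicyclic adduct's geometry, far below the saddle point, it crosses a nearly flat shelf, falling only a little, without stopping at a minimum: on this path cycloaddition and loss of dinitrogen are one step.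

Now the two molecules as drawn. The triazine is a six-membered ring with three nitrogens. N5 and N6 are neighbours in it, and the third nitrogen stands between C9 and an unlabelled ring carbon. C9 carries a hydroxymethyl group and is bonded to N6 and that third nitrogen. C1 carries a hydrogen and is bonded to N5 and the unlabelled ring carbon. C9 and C1 stand opposite each other across the ring.

The alkyne is a terminal one. C3 carries a hydrogen, and C4 carries a methylene group linked to a benzene ring with a fluorine para to that link.

The pairing is C9 with C4 and C1 with C3, which places the hydroxymethyl carbon next to the benzyl-bearing alkyne carbon. C4-C3, a triple bond in the alkyne, drops to a ring bond. N5 and N6 leave as dinitrogen, and N6-N5 rises to a triple bond.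

What is new in the product is a pyridine ring: six-membered, with one nitrogen, and with C3 and C4 in the places of N5 and N6. C9 and C4 now bear their substituents on adjacent ring atoms, while C1 and C3 bear one hydrogen each.

In this class two molecules meet at the saddle point; level, geometries and harmonic frequencies: B3LYP-D3(BJ)/def2-SVP; ideal gases, 298.15 K, 1 atm each; barriers count from the separated molecules. A Gibbs free energy of activation adds to the electronic barrier the changes in zero-point energy, thermal enthalpy and, times minus the temperature, entropy. This step's barrier goes from 15.7 kcal/mol in electronic energy to 31.7 kcal/mol in free energy: by +16.0 kcal/mol. +15.3 kcal/mol is the entropy term by itself: where two molecules moved and turned freely, one unit does so at the saddle point, and the rest has become vibration. A median correction of +14.1 kcal/mol comes from 296 counted steps of the class; the range +12.9 kcal/mol to +15.4 kcal/mol covers four of five; the step told here lies over that range. The rule to carry over: electronic barrier plus 14.1 kcal/mol gives the barrier in free energy, within 1.3 kcal/mol for at least four in five counted steps. 15.7 kcal/mol plus 14.1 kcal/mol makes 29.8 kcal/mol; computed: 31.7 kcal/mol; the gap, 1.9 kcal/mol, lies outside the margin.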